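`COC(=O)C[C:6]#[N+:1][S-:2].c1ccc([C:8]#[CH:4])nc1>>COC(=O)C[c:6]1[n:1][s:2][c:8](-c2ccccn2)[cH:4]1`

`CCC[C:6]#[N+:1][S-:2].c1ccc([C:8]#[CH:4])nc1>>CCC[c:6]1[n:1][s:2][c:8](-c2ccccn2)[cH:4]1`

The two reactions drawn here belong to one class: read from left to right, each is a 1,3-dipolar cycloaddition of a nitrile sulfide to an alkyne.

What stays the same in both: the alkyne partner and the reacting unit of the nitrile sulfide. The alkyne is a pyridine ring with an ethynyl group on the carbon beside the ring nitrogen. C4 is the end carbon of the alkyne and carries the hydrogen, and C8 is the inner carbon and carries the pyridine ring. In the nitrile sulfide, C6 is triply bonded to N1, N1 carries the positive formal charge, and S2, bonded to N1, carries the negative one. Two bonds form, C6-C4 and S2-C8, and as drawn none breaks. C6-N1 and C4-C8, triple bonds in the reactants, end up as bonds of the new ring. That ring has five atoms and is an isothiazole. Going round it: C6, N1, S2, C8, C4.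

What differs is the one group on C6, so it sits directly on an atom that gains a bond. In the (methoxycarbonyl)methyl member it is a methylene carrying a methyl ester, with the methylene between C6 and the carbonyl carbon. In the propyl member it is a straight three-carbon chain. The products are the matching isothiazoles: each has its group on C6, the pyridine ring on C8, and its hydrogen still on C4.

Every barrier below is an electronic energy in the gas phase; a barrier means, for both members, the height above the separated molecules; each structure is the one optimised at B3LYP-D3(BJ)/def2-SVP, whatever the level of its energy; a gap is called only where it is larger than 1.0 kcal/mol.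

At B3LYP-D3(BJ)/def2-SVP one finds a barrier of 3.2 kcal/mol for the (methoxycarbonyl)methyl member and of 5.3 kcal/mol for the propyl member: the two lie 2.1 kcal/mol apart, and the (methoxycarbonyl)methyl member has the lower barrier.

At B3LYP-D3(BJ)/def2-TZVP, the (methoxycarbonyl)methyl member has a barrier of 7.1 kcal/mol and the propyl member one of 8.3 kcal/mol; between the two lies a gap of 1.2 kcal/mol, the (methoxycarbonyl)methyl member being the lower.

The (methoxycarbonyl)methyl member's barrier moves by +3.9 kcal/mol from B3LYP-D3(BJ)/def2-SVP to B3LYP-D3(BJ)/def2-TZVP, the propyl member's by +3.0 kcal/mol; the propyl member's barrier less the (methoxycarbonyl)methyl member's makes a gap of +2.1 kcal/mol before the change and of +1.2 kcal/mol after, a move of 0.9 kcal/mol.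

Taking the counted pairs of the class together, 312 pairs of 247 reactions, by size, the median move is 2.2 kcal/mol for a barrier and 0.2 kcal/mol for a gap, and eight gaps of ten move by 0.6 kcal/mol or less; 99 of the pairs have a gap that is called at B3LYP-D3(BJ)/def2-SVP: at B3LYP-D3(BJ)/def2-TZVP the order is kept in 81 of these, turned round in none and too close to call in 18; this pair is among those counted.

When a further pair of the class is taken up, the gap at B3LYP-D3(BJ)/def2-TZVP is usually found within 0.6 kcal/mol of the gap at B3LYP-D3(BJ)/def2-SVP; against a gap's 0.2 kcal/mol, a barrier's own median move is 2.2 kcal/mol: twice as much or more; how true either level is lies outside these numbers.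

Worked on this pair: a move of 0.9 kcal/mol, beyond the 0.6 kcal/mol that eight of ten keep; the (methoxycarbonyl)methyl member has the lower barrier at B3LYP-D3(BJ)/def2-SVP and at B3LYP-D3(BJ)/def2-TZVP alike: the order holds.

How often such an estimate holds was counted on some computed cases of the class; for further cases it may hold less often.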